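The case is the addition of a diene to the carbonyl group of the aryl aldehyde `O=Cc1ccccc1Cl`, drawn for the methylthio member as `CS/[CH:9]=[CH:3]/[CH:1]=[CH2:2].Clc1ccccc1[CH:5]=[O:7]>>CS[C@@H:9]1[CH:3]=[CH:1][CH2:2][C@H:5](c2ccccc2Cl)[O:7]1`. The methylthio group of the diene `[CH2:2]=[CH:1]/[CH:3]=[CH:9]/SC` sits on C9, a diene terminus and an atom that gains a bond. C9-O7 forms at that end, and C2-C5 forms at the other, between the methylene end of the diene and the carbonyl carbon. C2-C1, C3-C9 and C5-O7 each drop to a single bond, and C1-C3 rises to a double bond. The product `CS[C@@H:9]1[CH:3]=[CH:1][CH2:2][C@H:5](c2ccccc2Cl)[O:7]1` is a six-membered ring that holds the oxygen. The hydrogen member, with the diene `[CH2:2]=[CH:1][CH:3]=[CH2:9]`, carries a hydrogen on C9 and differs in nothing else.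

From these structures the forecaster reasoned that the aldehyde would be the electrophilic partner and that electron flow from the diene into the carbonyl would drive the addition. It reasoned that a sulfur group on C9 would push electron density into the diene and concentrate it at the far terminus C2. The sulfur lone pair should also stabilize the positive charge expected on C9 as C2 leans toward C5. The forecaster concluded that the methylthio member would have the lower barrier. It guessed the size of the gap as well.

Unless something else is named, an energy here is an electronic energy at ωB97M-V/def2-TZVP on geometries from B3LYP-D3(BJ)/def2-SVP in the gas phase and a barrier is counted from the separated molecules. The blind forecast that the methylthio member would have the lower barrier holds: the barrier in electronic energy above the separated molecules at ωB97M-V/def2-TZVP//B3LYP-D3(BJ)/def2-SVP in the gas phase for the methylthio member, 17.4 kcal/mol, is lower than that for the hydrogen member, 23.3 kcal/mol. On the size of the gap, the blind forecast of 4.0 kcal/mol for the gap by which the methylthio member would lie below the other, both barriers taken in electronic energy above the separated molecules at ωB97M-V/def2-TZVP//B3LYP-D3(BJ)/def2-SVP in the gas phase, came out 1.9 kcal/mol too small, which counts as a hit. The barrier in electronic energy above the separated molecules at ωB97M-V/def2-TZVP//B3LYP-D3(BJ)/def2-SVP in the gas phase of the methylthio member lies 5.9 kcal/mol below that of the hydrogen member. For comparison, the barrier in electronic energy above the separated molecules at B3LYP-D3(BJ)/def2-SVP in the gas phase for the hydrogen member, 18.1 kcal/mol, is higher than that for the methylthio member, 12.7 kcal/mol.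

Now the two transition states. In both members the reacting atoms form a ring of six atoms, in the endo arrangement. Bond orders are Wiberg bond orders in the IAO basis and charges are IAO charges, at B3LYP-D3(BJ)/def2-SVP. The group stands on C9. The bond to ask about now is C9-O7, set beside C2-C5. At the transition state of the methylthio member, C2-C5 is further along than C9-O7. At the transition state of the hydrogen member, C2-C5 and C9-O7 are about equally far along. Put as one number for each member, the synchronicity at the transition state of the methylthio member, 0.69, is smaller than that at the transition state of the hydrogen member, 0.97. Along the path, the transition state is central in both members. At the far end of the step, the reaction energy in electronic energy between the separate, relaxed molecules of the two sides at ωB97M-V/def2-TZVP//B3LYP-D3(BJ)/def2-SVP in the gas phase for the hydrogen member, -26.5 kcal/mol, and that for the methylthio member, -26.9 kcal/mol, are about the same.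

Several quantities remain at the saddle point. The two members are about the same in the mean share of their change in bond order that the two forming bonds have made, the charge on C2, the charge on C9 and the charge on C5, all at the transition state. The carbonyl oxygen O7 stands outside that list. The charge on O7 at the transition state of the methylthio member, -0.51 e, is more negative than that at the transition state of the hydrogen member, -0.43 e. Does the charge on O7 at the transition state go along with the barrier in this pair?

In this pair the lower barrier in electronic energy above the separated molecules at ωB97M-V/def2-TZVP//B3LYP-D3(BJ)/def2-SVP in the gas phase goes with the more negative charge on O7 at the transition state.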